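`C=CC[N:2]=[N+:3]=[N-:4].CN(C)[CH:1]=[CH2:7]`

How high is the barrier when this azide adds to this alkene, and how do I reason my way to it from the structures?

Start with the ring of atoms in which the bonds change: at the saddle point the reacting atoms N2, N3, N4, C1 and C7 form a ring of five atoms. The reaction as drawn is `C=CC[N:2]=[N+:3]=[N-:4].CN(C)[CH:1]=[CH2:7]>>C=CC[N:2]1[N:3]=[N:4][C@H:1](N(C)C)[CH2:7]1`. As drawn, from left to right, this step is a 1,3-dipolar cycloaddition of an azide to an alkene.

Take the azide on the left. An allyl group is bonded through its methylene carbon to N2, and N2, N3 and N4 make a chain of three nitrogens, drawn with a double bond from N2 to N3 and another from N3 to N4. N3 carries a formal plus charge and N4 a formal minus charge. The allyl group has a carbon-carbon double bond of its own, and it stands unchanged on both sides of the arrow.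

The partner is an alkene whose double bond joins C1 and C7. C1 bears one hydrogen and a dimethylamino group. C7 is a methylene end with two hydrogens.

Now read the changes from the labels. Two bonds form, one at each end of the nitrogen chain: N2-C7 forms, and N4-C1 forms. No bond breaks as drawn. In the same step N2-N3 drops to a single bond, and C7-C1 drops to a single bond. N3 and N4 are drawn with a double bond on both sides of the arrow.

The product has a new ring of N2, N3, N4, C1 and C7, and it carries no formal charges. N2 now bears the allyl group, N3 and C7. C1 bears four different substituents: its hydrogen, the dimethylamino group, N4 and C7.

Counted from the separated molecules; in this class two molecules meet at the saddle point; all at B3LYP-D3(BJ)/def2-SVP, geometries and harmonic frequencies too, as ideal gases at 298.15 K and 1 atm each. The Gibbs free energy of activation is the electronic barrier plus the changes in zero-point energy and thermal enthalpy, plus the entropy term, which is minus the temperature times the change in entropy. A correction of +13.7 kcal/mol leads from 16.9 kcal/mol in electronic energy to 30.6 kcal/mol in free energy. By itself the entropy term is +13.3 kcal/mol: two molecules that moved freely are one unit at the saddle point, and that motion is now vibration. In the 470 reactions counted for this class the median correction is +13.9 kcal/mol, four in five from +12.9 kcal/mol to +15.1 kcal/mol; here it lies inside that range. A margin of 1.2 kcal/mol around the electronic barrier plus 13.9 kcal/mol took in at least four in five of these reactions: keep it for a further reaction. 16.9 kcal/mol plus 13.9 kcal/mol makes 30.8 kcal/mol; computed: 30.6 kcal/mol; the gap, 0.2 kcal/mol, lies inside the margin. With the geometries unchanged, a better level, ωB97M-V/def2-TZVP, gives this step an electronic barrier of 24.4 kcal/mol.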